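`C[Si:9](C)(C)[N:1](c1cccc(C#N)c1)[CH:3]=[O:5]`

The question is how high the barrier of the step below is, and how far that number differs from one level of theory to another.

N1 carries three groups: a trimethylsilyl group bound through Si9, a benzene ring with a cyano group in the meta position, and a formyl group. The formyl carbon C3 holds one hydrogen and is double-bonded to O5, so N1 and O5 both sit on C3. The reaction as drawn is `C[Si:9](C)(C)[N:1](c1cccc(C#N)c1)[CH:3]=[O:5]>>C[Si:9](C)(C)[O:5]/[CH:3]=[N:1]/c1cccc(C#N)c1`. As drawn, from left to right, this step is a 1,3-shift of a silyl group from nitrogen to oxygen. Si9-O5 forms and Si9-N1 breaks. N1-C3 rises to a double bond, and C3-O5 drops to a single bond. In the product, O5 carries the trimethylsilyl group, while N1 keeps the ring. The three methyl groups and the cyano group take part in no drawn bond change.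

The saddle point and the minima on both sides were optimised at B3LYP-D3(BJ)/def2-SVP, and each of the four other levels here is a single point on those geometries. Three questions are open. What does each other level do to the barrier? How high is the barrier at each level? What is the reaction energy at each?

Throughout, barriers are counted from the reactant at its lowest located minimum; unless something else is named they are given in electronic energy, in the gas phase, at B3LYP-D3(BJ)/def2-SVP.

Start with the shifts. With the basis set as the one change, going from B3LYP-D3(BJ)/def2-SVP to B3LYP-D3(BJ)/6-31G(d)//B3LYP-D3(BJ)/def2-SVP, in electronic energy in the gas phase, moves the barrier, counted from the reactant at its lowest located minimum, by 0.9 kcal/mol, which counts as about the same. Turning to a change of functional on the original basis set, going from B3LYP-D3(BJ)/def2-SVP to PBE0-D3(BJ)/def2-SVP//B3LYP-D3(BJ)/def2-SVP, in electronic energy in the gas phase, lowers the barrier, counted from the reactant at its lowest located minimum, by 1.2 kcal/mol. Another change of functional on that basis set is the next case, and going from B3LYP-D3(BJ)/def2-SVP to ωB97X-D/def2-SVP//B3LYP-D3(BJ)/def2-SVP, in electronic energy in the gas phase, moves the barrier, counted from the reactant at its lowest located minimum, by 0.6 kcal/mol, which counts as about the same. With that functional and a change of basis set as well, going from B3LYP-D3(BJ)/def2-SVP to ωB97X-D/6-311+G(d,p)//B3LYP-D3(BJ)/def2-SVP, in electronic energy in the gas phase, raises the barrier, counted from the reactant at its lowest located minimum, by 1.5 kcal/mol.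

Now the barriers themselves, beginning at the level of the optimisation. The calculation gives the step a 20.0 kcal/mol barrier in electronic energy above the reactant at its lowest located minimum at B3LYP-D3(BJ)/def2-SVP in the gas phase. Next in the same order comes a 19.1 kcal/mol barrier in electronic energy above the reactant at its lowest located minimum at B3LYP-D3(BJ)/6-31G(d)//B3LYP-D3(BJ)/def2-SVP in the gas phase. The step then has an 18.9 kcal/mol barrier in electronic energy above the reactant at its lowest located minimum at PBE0-D3(BJ)/def2-SVP//B3LYP-D3(BJ)/def2-SVP in the gas phase. The fourth level brings a 20.6 kcal/mol barrier in electronic energy above the reactant at its lowest located minimum at ωB97X-D/def2-SVP//B3LYP-D3(BJ)/def2-SVP in the gas phase. The last level brings a 21.6 kcal/mol barrier in electronic energy above the reactant at its lowest located minimum at ωB97X-D/6-311+G(d,p)//B3LYP-D3(BJ)/def2-SVP in the gas phase.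

Now the reaction energies, in the same order of levels. The step from the formyl compound to its silyl-oxygen isomer has a reaction energy in electronic energy between the separate, relaxed molecules of the two sides at B3LYP-D3(BJ)/def2-SVP in the gas phase that comes to 1.5 kcal/mol. Next stands a reaction energy in electronic energy between the separate, relaxed molecules of the two sides at B3LYP-D3(BJ)/6-31G(d)//B3LYP-D3(BJ)/def2-SVP in the gas phase that comes to 0.6 kcal/mol. The third entry is a reaction energy in electronic energy between the separate, relaxed molecules of the two sides at PBE0-D3(BJ)/def2-SVP//B3LYP-D3(BJ)/def2-SVP in the gas phase that comes to 2.2 kcal/mol. The fourth is a reaction energy in electronic energy between the separate, relaxed molecules of the two sides at ωB97X-D/def2-SVP//B3LYP-D3(BJ)/def2-SVP in the gas phase that comes to 2.6 kcal/mol. The series ends with a reaction energy in electronic energy between the separate, relaxed molecules of the two sides at ωB97X-D/6-311+G(d,p)//B3LYP-D3(BJ)/def2-SVP in the gas phase that comes to 2.9 kcal/mol.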